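The step under discussion is `[Rh+2:6]<-1<-2<-3<-4(<-[cH]5[cH]1[cH]4[cH-]3[cH]25)(<-[n:3]1c(nnc2c1cncc2)-c1[cH:4]cncc1)[O:5]C(C(C)(C)C)=[O:2]>>[Rh+2:6]<-1<-2<-3<-4<-5(<-[O:5]=C(C(C)(C)C)[OH:2])([c:4]6cnccc6-c6[n:3]5c5c(ccnc5)nn6)<-[cH]5[cH-]4[cH]3[cH]1[cH]52`. In the drawing Rh6-C4 and H4-O2 form while C4-H4 breaks. Behind the energies and geometries stands a neural network potential, OrbMol v2. In the starting complex Rh6 holds cyclopentadienyl and pivalate. Alongside these groups, Rh6 holds N3, a nitrogen of a triazine ring fused to a pyridine ring; O5 is the carboxylate oxygen on the metal, and O2 is its partner. The carbon next to N3 bears a second pyridine ring, and C4, with H4 attached, is a carbon of that ring, placed beside the point of attachment. What happens here is a carbon-hydrogen cleavage at rhodium in which a bound carboxylate takes the hydrogen. At the start C4 touches Rh6, though the drawing shows no bond. The start is the form with one arm of the carboxylate free, and the cost of getting there from the chelate is left out. This is one step of the cycle, from a complex taken as already formed. In the end form, Rh6, N3 and C4 belong to one chelate ring, and the pivalic acid remains on the metal through O5, now its carbonyl oxygen.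

Several matters stay open in the drawing. How far has the metal reached toward C4 when the hydrogen is in transit? Has the hydrogen left C4 by the top, and how far does it still stand from O2? How is the transfer aligned at the top? Do the contacts to N3 and O5 hold during the transfer? What does the passage cost, and where does the finish lie relative to the start?

The metal comes first in this account. At the outset Rh6-C4 is 2.49 Å, at the top 2.21 Å, at the finish 2.03 Å. The hydrogen has its own account. C4-H4 is 1.09 Å at the outset and 1.26 Å at the top. H4-O2 passes from 1.41 Å at the top to 0.98 Å at the finish. The alignment of the transfer follows. At the top the angle C4-H4-O2 comes to 165°. The angle O5-Rh6-C4 measures 102° at the top. The angle N3-Rh6-C4 passes from 77° at the top to 79° at the finish. The contacts that persist through the step complete the picture. Rh6-N3 is 2.11 Å at the outset, 2.11 Å at the top and 2.10 Å at the finish. Rh6-O5 is 2.01 Å at the outset, 2.05 Å at the top and 2.13 Å at the finish.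

The energies remain. OrbMol v2 was fitted to ωB97M-V/def2-TZVPD; a small network taught at that level on like steps corrected the electronic energies. The system is a cation with one charge, computed without a counterion. Zero-point energy is not part of the electronic energies, and a hydrogen moves in this step. Barriers start from the starting minimum, in gas-phase electronic energy. The path runs through a saddle point 3.3 kcal/mol above the start. One initial conformer stands behind the barrier. Counted from the start, the final form is 18.0 kcal/mol lower. The same profile gives 21.3 kcal/mol for the reverse step.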